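`CC(=O)c1ccc([C:6]2=[C:1](C#N)[C@H:3]3O[C@@H:5]2[CH:4]=[CH:2]3)cc1`

How much does the aryl group on C6 change the barrier when this oxygen-bridged bicycle comes apart into furan and an alkyne?

All five members undergo one reaction, drawn here for the 4-acetylphenyl member: `CC(=O)c1ccc([C:6]2=[C:1](C#N)[C@H:3]3O[C@@H:5]2[CH:4]=[CH:2]3)cc1>>CC(=O)c1ccc([C:6]#[C:1]C#N)cc1.o1[cH:3][cH:2][cH:4][cH:5]1`. The reactant has a six-membered carbon ring spanned by a bridging oxygen, and that bridge divides the molecule into two five-membered rings that share the oxygen and its two neighbours. The oxygen is bound to C3 and C5. These two carbons are linked on one side through C1 and C6, which carry a double bond, and on the other side through C2 and C4, which carry a second double bond. In every member C1 bears the cyano group and C6 bears the aryl group.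

Which bonds change? Two bonds break: C3-C1 and C5-C6. The fragment with the oxygen leaves as furan, where C3-C2 and C4-C5 rise to double bonds and C2-C4 drops to a single bond. The other fragment is the alkyne, in which C6-C1 rises to a triple bond, with the cyano group at one end and the aryl group at the other.

What, then, differs from member to member? The six carbons of the central ring and the bridging oxygen are common to all five. The variation lies on the aryl ring, which joins the reacting atoms through the one ring carbon bound to C6. Two members have a carbonyl group on the ring carbon opposite that attachment point: the 4-acetylphenyl member `CC(=O)c1ccc(C2=C(C#N)[C@@H]3C=C[C@H]2O3)cc1` and the 4-(methoxycarbonyl)phenyl member `COC(=O)c1ccc(C2=C(C#N)[C@@H]3C=C[C@H]2O3)cc1`. Three members have a methoxy group, and they differ by its place. In the 4-methoxyphenyl member `COc1ccc(C2=C(C#N)[C@@H]3C=C[C@H]2O3)cc1` it stands on the opposite ring carbon. In the 3-methoxyphenyl member `COc1cccc(C2=C(C#N)[C@@H]3C=C[C@H]2O3)c1` it stands two bonds from the attachment point. In the 2-methoxyphenyl member `COc1ccccc1C1=C(C#N)[C@@H]2C=C[C@H]1O2` it stands on the ring carbon right beside the attachment point. Read by place, then, three members have their group opposite the attachment point, and the other two have a methoxy group on a ring carbon of their own.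

How high is each barrier? Energies are given in electronic energy at ωB97M-V/def2-TZVP//B3LYP-D3(BJ)/def2-SVP in the gas phase, unless something else is named, and a barrier is counted from the reactant at its lowest located minimum. Setting the acetyl group against the methoxy group at one ring position, the barrier in electronic energy above the reactant at its lowest located minimum at ωB97M-V/def2-TZVP//B3LYP-D3(BJ)/def2-SVP in the gas phase for the 4-acetylphenyl member, 39.7 kcal/mol, and that for the 4-methoxyphenyl member, 40.2 kcal/mol, are about the same. Now take the 3-methoxyphenyl member beside the ester: the barrier in electronic energy above the reactant at its lowest located minimum at ωB97M-V/def2-TZVP//B3LYP-D3(BJ)/def2-SVP in the gas phase for the 3-methoxyphenyl member, 40.9 kcal/mol, is higher than that for the 4-(methoxycarbonyl)phenyl member, 39.7 kcal/mol. The one member left, with its methoxy group beside the attachment point, comes out with a barrier for the 2-methoxyphenyl member of 40.5 kcal/mol in electronic energy above the reactant at its lowest located minimum at ωB97M-V/def2-TZVP//B3LYP-D3(BJ)/def2-SVP in the gas phase. Over all five, the calculation spans a range of 1.2 kcal/mol between the lowest and the highest value of the barrier in electronic energy above the reactant at its lowest located minimum at ωB97M-V/def2-TZVP//B3LYP-D3(BJ)/def2-SVP in the gas phase in the series.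

Does the reaction energy change from member to member along with the barrier? For the acetyl group the calculation has a reaction energy of 18.1 kcal/mol in electronic energy between the separate, relaxed molecules of the two sides at ωB97M-V/def2-TZVP//B3LYP-D3(BJ)/def2-SVP in the gas phase for the 4-acetylphenyl member. Its neighbour with the ester group stands at a reaction energy of 18.0 kcal/mol in electronic energy between the separate, relaxed molecules of the two sides at ωB97M-V/def2-TZVP//B3LYP-D3(BJ)/def2-SVP in the gas phase for the 4-(methoxycarbonyl)phenyl member. Moving to the methoxy group on the opposite ring carbon, the two separated fragments lie at a reaction energy of 17.3 kcal/mol in electronic energy between the separate, relaxed molecules of the two sides at ωB97M-V/def2-TZVP//B3LYP-D3(BJ)/def2-SVP in the gas phase for the 4-methoxyphenyl member. With the group two bonds from the attachment point, the figure is a reaction energy of 18.6 kcal/mol in electronic energy between the separate, relaxed molecules of the two sides at ωB97M-V/def2-TZVP//B3LYP-D3(BJ)/def2-SVP in the gas phase for the 3-methoxyphenyl member. With the group beside the attachment point, the computed value is a reaction energy of 18.0 kcal/mol in electronic energy between the separate, relaxed molecules of the two sides at ωB97M-V/def2-TZVP//B3LYP-D3(BJ)/def2-SVP in the gas phase for the 2-methoxyphenyl member.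

What of the saddle point itself, and how long are the two breaking bonds there? The optimised structures of the two carbonyl members have lengths of 2.27 Å for C3-C1 and 2.06 Å for C5-C6 at the transition state of the 4-acetylphenyl member and lengths of 2.26 Å for C3-C1 and 2.06 Å for C5-C6 at the transition state of the 4-(methoxycarbonyl)phenyl member. Those of the methoxy members come to lengths of 2.24 Å for C3-C1 and 2.08 Å for C5-C6 at the transition state of the 4-methoxyphenyl member, lengths of 2.27 Å for C3-C1 and 2.05 Å for C5-C6 at the transition state of the 3-methoxyphenyl member and lengths of 2.25 Å for C3-C1 and 2.08 Å for C5-C6 at the transition state of the 2-methoxyphenyl member.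

Distances are one measure, and bond orders are another. By bond order is meant the Wiberg bond order in the IAO basis, at B3LYP-D3(BJ)/def2-SVP. How far along the path does the saddle point stand? The transition state is late in all five members. In the calculation, on average the two breaking bonds stand at 61% of their change in bond order at the transition state of the 2-methoxyphenyl member. For the other two methoxy members, on average the two breaking bonds stand at 60% of their change in bond order at the transition state of the 4-methoxyphenyl member, and on average the two breaking bonds stand at 60% of their change in bond order at the transition state of the 3-methoxyphenyl member. Among the carbonyl members, on average the two breaking bonds stand at 60% of their change in bond order at the transition state of the 4-acetylphenyl member, and on average the two breaking bonds stand at 60% of their change in bond order at the transition state of the 4-(methoxycarbonyl)phenyl member.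

How evenly do the two breaking bonds change in each member? For the methoxy group beside the attachment point, the calculation assigns a synchronicity of 0.92 at the transition state of the 2-methoxyphenyl member. With that group on the opposite ring carbon, the saddle point has a synchronicity of 0.91 at the transition state of the 4-methoxyphenyl member. The remaining three structures carry a synchronicity of 0.89 at the transition state of the 3-methoxyphenyl member, a synchronicity of 0.89 at the transition state of the 4-acetylphenyl member and a synchronicity of 0.89 at the transition state of the 4-(methoxycarbonyl)phenyl member.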